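`COC[C:8]#[N+:4][CH2-:6].C/[N:3]=[CH:7]/CC(F)(F)F`

One position varies in this series: the group on C8. Five groups are tried there: methoxymethyl, propyl, difluoromethyl, isopropyl and cyclopropyl.

What do the five members share? Each one is the same kind of ring closure, drawn here for the methoxymethyl member: `COC[C:8]#[N+:4][CH2-:6].C/[N:3]=[CH:7]/CC(F)(F)F>>COC[C:8]1=[N:4][CH2:6][N:3](C)[C@@H:7]1CC(F)(F)F`. In every member, the partner that bears the group has a triple bond between C8 and N4, a positive charge on N4 and a negative charge on C6. The other partner is always `C/[N:3]=[CH:7]/CC(F)(F)F`, with a methyl group on N3 and a trifluoroethyl group on C7. Two bonds form, C8-C7 and C6-N3, while C8-N4 drops to a double bond and C7-N3 drops to a single bond. The drawn product `COCC1=NCN(C)[C@@H]1CC(F)(F)F` holds a five-membered ring.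

What differs between the members? The reacting atoms stay the same, and the change sits directly on C8. In `[CH2-:6][N+:4]#[C:8]COC` the carbon bonded to C8 carries an oxygen, and in `[CH2-:6][N+:4]#[C:8]C(F)F` it carries two fluorines. These two members form one group, with atoms other than carbon and hydrogen in the substituent. The other group holds three hydrocarbon substituents. In `[CH2-:6][N+:4]#[C:8]CCC` a methylene carbon is bonded to C8, while in `[CH2-:6][N+:4]#[C:8]C(C)C` and `[CH2-:6][N+:4]#[C:8]C1CC1` the carbon bonded to C8 carries two other carbons.

How high is the barrier in each member? The level is ωB97M-V/def2-TZVP//B3LYP-D3(BJ)/def2-SVP in the gas phase, the energies are given in electronic energy and a barrier is counted from the complex of the two partners, unless something else is named. In rising order of the barrier in electronic energy above the complex of the two partners at ωB97M-V/def2-TZVP//B3LYP-D3(BJ)/def2-SVP in the gas phase: the propyl member, 9.6 kcal/mol, and the cyclopropyl member, 10.2 kcal/mol, and the isopropyl member, 10.5 kcal/mol, about the same; the methoxymethyl member, 12.1 kcal/mol, and the difluoromethyl member, 12.5 kcal/mol, about the same. Across the five members, the calculation has a range of 2.9 kcal/mol between the lowest and the highest value of the barrier in electronic energy above the complex of the two partners at ωB97M-V/def2-TZVP//B3LYP-D3(BJ)/def2-SVP in the gas phase in the series.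

Does the reaction energy change along with the barrier? In rising order of the reaction energy in electronic energy between the minima at the two ends of the path at ωB97M-V/def2-TZVP//B3LYP-D3(BJ)/def2-SVP in the gas phase: the propyl member, -62.7 kcal/mol, and the cyclopropyl member, -62.0 kcal/mol, and the isopropyl member, -62.0 kcal/mol, and the difluoromethyl member, -61.7 kcal/mol, about the same; the methoxymethyl member, -55.9 kcal/mol.

How long is the forming bond to C7 at the saddle point? The three hydrocarbon groups give C8-C7 at 2.30 Å at the transition state of the propyl member, C8-C7 at 2.30 Å at the transition state of the isopropyl member and C8-C7 at 2.29 Å at the transition state of the cyclopropyl member. The two groups with oxygen or fluorine give C8-C7 at 2.32 Å at the transition state of the methoxymethyl member and C8-C7 at 2.33 Å at the transition state of the difluoromethyl member.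

Where on the path does the saddle point lie? For this question and the next two, by bond order is meant the Wiberg bond order in the IAO basis, at B3LYP-D3(BJ)/def2-SVP. The transition state is early in all five members. Two members illustrate this: the two forming bonds have made 25% of their change in bond order on average at the transition state of the propyl member, and the two forming bonds have made 28% of their change in bond order on average at the transition state of the methoxymethyl member.

How evenly do the two new bonds change? The hydrocarbon groups show a synchronicity of 0.89 at the transition state of the propyl member, a synchronicity of 0.88 at the transition state of the isopropyl member and a synchronicity of 0.89 at the transition state of the cyclopropyl member. The two groups with oxygen or fluorine show a synchronicity of 0.93 at the transition state of the methoxymethyl member and a synchronicity of 0.95 at the transition state of the difluoromethyl member.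

Which of the two new bonds has come further in the difluoromethyl member? Bond by bond, C8-C7 has covered 26% of the way to its product bond order at the transition state of the difluoromethyl member, and C6-N3 has covered 24% of the way to its product bond order. The calculation settles the question: at the transition state of the difluoromethyl member, C8-C7 and C6-N3 are about equally far along.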